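Student: What do I look at in this step, where the substrate meets the acetyl dimethylaminopyridinium and the acetate?

Tutor: Begin with the drawing: `c1c(cc2c(C(C(C)([C@@H]([OH:8])[C@@H]2NC(c2ccc(OC)cc2)=O)C)=O)c1)C#N.c1cc(cc[n+:9]1[C:5](=O)C)N(C)C.[O-:4]C(C)=O>>c12cc(ccc1C(C(C)([C@@H]([O:8][C:5](C)=O)[C@@H]2NC(=O)c1ccc(OC)cc1)C)=O)C#N.O=C(C)[OH:4].[n:9]1ccc(N(C)C)cc1`. On the substrate, O8 is the hydroxyl oxygen and carries H8. The carbon that bears O8 has two ring neighbours: a carbon with two methyl groups and a carbon with the nitrogen of the methoxybenzoyl amide. C5 is the carbonyl carbon of the acetyl group, and it is bonded to N9, the ring nitrogen with the formal positive charge. The dimethylamino group sits on the ring carbon opposite N9. O4 is an oxygen of the acetate, with the formal negative charge.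

Now compare the two sides of the drawing. O8-C5 forms and H8-O4 forms, while C5-N9 breaks and O8-H8 breaks. In kind, the step is an acyl transfer from an acyl pyridinium ion to an alcohol, with a carboxylate taking the proton.

That leaves some open questions. How close has O8 come to C5 in the transition structure? Does H8 sit nearer to O8 or to O4 there? How long is C5-N9? The optimised transition state has an O8-C5 separation of 2.02 Å and H8-O4 at 1.09 Å and C5-N9 at 1.53 Å and O8-H8 at 1.37 Å. For the bonds that break, the calculation returns an O8-H8 length of 1.00 Å at the path's reactant end and C5-N9 at 1.47 Å at the reactant end. For the bonds that form, it has O8-C5 of length 1.37 Å in the path's last minimum and H8-O4 at 0.98 Å at the path's end.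

Lengths of unlike bonds call for a second measure. The bond orders are of Wiberg's kind, taken from GFN2-xTB. What do the bonds that form look like on this measure? The transition state carries a bond order of 0.29 for O8-C5 at the transition state and a bond order of 0.59 for H8-O4. And the bonds that break? This structure has a bond order of 0.81 for C5-N9 and a bond order of 0.24 for O8-H8.

Next, how high is the barrier, and where does the step finish? For the energies, the zero is the reactant-side minimum, with gas-phase electronic energy; at the start of the path the molecules lie together as one complex. The neural network potential OrbMol v2 produced the structures and energies. The potential imitates ωB97M-V with def2-TZVPD. Each electronic energy carries a correction from a small network trained on similar steps at the potential's target DFT level. The computation finds an activation barrier of 7.7 kcal/mol. For the step as a whole, it has a -13.8 kcal/mol reaction energy between the path's two minima, the products lying together as one complex. A single conformer and arrangement of the partners was followed, and a lower one is not ruled out. The electronic energies hold no zero-point energy, while a hydrogen moves in this step. At the end of this path the pyridine has left the carbon; a shallow tetrahedral adduct on the way is not ruled out at the reference level.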